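The bonds to be made and broken carry their atom labels in the step as drawn: `Fc1c(F)c(F)c(-c2ccc[n:7][c:3]2[N:1]=[N+:9]=[N-:5])c(F)c1F>>Fc1c(F)c(F)c(-c2ccc[n:7]3[n:5][n:9][n:1][c:3]23)c(F)c1F`. The step drawn here, read from left to right, is an azide-tetrazole ring closure.

N7-N5 is the one new bond that forms, and no bond breaks outright. C3-N1 and N9-N5 are already present on the left and take part as well.

The reactant is a pyridine with two neighbouring substituents. Its six-membered ring holds one nitrogen, N7, which has two ring neighbours, C3 and a carbon bearing hydrogen, and no formal charge. C3 is the ring carbon next to N7, and it carries the azide group through N1. The azide is a chain of three nitrogens: N1 is bonded to C3, N9 stands in the middle with a formal positive charge, and N5 stands at the free end with a formal negative charge. N9-N5 is drawn as a double bond. On the other side of C3, the next ring carbon carries a pentafluorophenyl group, joined through a single carbon-carbon bond, with fluorine on all five of the remaining carbons of that ring. The other three pyridine carbons each bear one hydrogen. The pentafluorophenyl group is drawn unchanged on both sides of the arrow.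

In the product, the new bond from N5 to N7 closes a five-membered ring of N7, N5, N9, N1 and C3, and this ring shares N7 and C3 with the pyridine ring. C3-N1 gains double-bond character, N9-N5 stays as a link of the new ring, N7 now has three ring neighbours, and the formal charges of the azide are gone.

Electronic energies in the gas phase, barriers from the reactant at its lowest located minimum; both levels on geometries from B3LYP-D3(BJ)/def2-SVP. Between B3LYP-D3(BJ)/def2-SVP and B3LYP-D3(BJ)/def2-TZVP this step's barrier moves by 0.0 kcal/mol: from 20.5 kcal/mol to 20.5 kcal/mol. That move has a median of -0.1 kcal/mol in its class (355 steps computed alike) and runs from -0.5 kcal/mol to +0.7 kcal/mol in eight of ten: this step lies inside that span. The class's median move, -0.1 kcal/mol, is small: what counts on a next step of this class computed alike is the allowance: the barrier at B3LYP-D3(BJ)/def2-SVP with the median added came within 0.8 kcal/mol of the barrier at B3LYP-D3(BJ)/def2-TZVP in eight of ten or more of these steps. For this step the sum is 20.4 kcal/mol and the barrier at B3LYP-D3(BJ)/def2-TZVP 20.5 kcal/mol: 0.1 kcal/mol apart, within the allowance.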